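Four bonds are at stake in `COC[NH2+:3][BH3-:8].C1CC1[N:1]=[CH2:6]>>COC[NH:3][BH2:8].C1CC1[NH:1][CH3:6]`: H3-N1 and H8-C6 form, while H3-N3 and B8-H8 break. The step drawn here, read from left to right, is a transfer of two hydrogens from an amine borane to an imine.

What do the structures demand? H3 sits on N3 and H8 sits on B8, and N3 and B8 are bonded to each other. In the other molecule, N1 and C6 are joined by a double bond, and N1 carries a three-membered carbon ring. On the left, N3 bears a formal positive charge and B8 a formal negative charge; on the right, both charges are gone. C6-N1 drops to a single bond.

Any barrier for this step is a barrier at some level, so a sceptic asks what it stands on. The saddle point and the minima on both sides were optimised at B3LYP-D3(BJ)/def2-SVP in the gas phase; B3LYP-D3(BJ)/6-31G(d) and M06-2X/def2-TZVP enter as single points on those geometries. Two things have to be known. What does each of the other levels do to the barrier? And how high is the barrier at each level?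

The setting, unless another is named: electronic energy, B3LYP-D3(BJ)/def2-SVP, the gas phase, with a barrier measured from the separated molecules.

Start with a change of basis set alone: with B3LYP-D3(BJ)/def2-SVP as the reference, B3LYP-D3(BJ)/6-31G(d)//B3LYP-D3(BJ)/def2-SVP gives a barrier, counted from the separated molecules, that is 2.2 kcal/mol higher, in electronic energy in the gas phase. Now a change of both functional and basis set: with B3LYP-D3(BJ)/def2-SVP as the reference, M06-2X/def2-TZVP//B3LYP-D3(BJ)/def2-SVP gives a barrier, counted from the separated molecules, that is 6.1 kcal/mol higher, in electronic energy in the gas phase.

What, then, are the heights themselves? In the calculation, with the saddle point and the minima on both sides kept as optimised at B3LYP-D3(BJ)/def2-SVP, the barrier in electronic energy above the separated molecules in the gas phase comes to 7.5 kcal/mol at B3LYP-D3(BJ)/def2-SVP, 9.7 kcal/mol at B3LYP-D3(BJ)/6-31G(d) and 13.6 kcal/mol at M06-2X/def2-TZVP.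

One question remains: what separates the two sides of the step in energy? The calculation arrives at a reaction energy that comes to -30.0 kcal/mol between the separate, relaxed molecules of the two sides, in electronic energy at B3LYP-D3(BJ)/def2-SVP in the gas phase. Next comes a reaction energy that comes to -28.9 kcal/mol between the separate, relaxed molecules of the two sides, in electronic energy at B3LYP-D3(BJ)/6-31G(d)//B3LYP-D3(BJ)/def2-SVP in the gas phase. Last stands a reaction energy that comes to -31.0 kcal/mol between the separate, relaxed molecules of the two sides, in electronic energy at M06-2X/def2-TZVP//B3LYP-D3(BJ)/def2-SVP in the gas phase.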